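Two bonds have to be made in `CC(C)(C)[N+:8](=[CH2:5])[O-:3].CCO[C:7]#[CH:4]>>CCO[C:7]1=[CH:4][CH2:5][N:8](C(C)(C)C)[O:3]1`: C5-C4 and O3-C7. No bond in the drawing breaks outright. C5-N8 drops to a single bond, and C4-C7, drawn as a triple bond in the alkyne, is a double bond in the product. Read the left side atom by atom. C5 is a methylene end bonded to N8, which carries the tert-butyl group and a formal positive charge; O3, also bonded to N8, carries the formal negative charge. On the other partner, C4 bears a hydrogen and C7 bears the ethoxy group. The new bonds link C5 to C4 and O3 to C7, so a five-membered ring closes through O3, C7, C4, C5 and N8, and the product carries no formal charges. The step drawn here, read from left to right, is a 1,3-dipolar cycloaddition of a nitrone to an alkyne.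

At the saddle point the reacting atoms form a ring of five atoms. This saddle point and the minima on both sides were optimised at B3LYP-D3(BJ)/def2-SVP; every other level here is a single point on those geometries. How high does the saddle point stand at each level, and how far apart do the numbers lie? And what of the reaction energy? What follows is electronic energy at B3LYP-D3(BJ)/def2-SVP in the gas phase, with each barrier counted from the separated molecules, wherever nothing else is named.

Begin with the single point that keeps the functional of the optimisation and changes its basis set: from B3LYP-D3(BJ)/def2-SVP to B3LYP-D3(BJ)/6-31G(d)//B3LYP-D3(BJ)/def2-SVP the barrier, counted from the separated molecules, moves by 0.7 kcal/mol: the two values count as about the same; both barriers are in electronic energy in the gas phase. Two single points then change functional and basis set at once. In one of them, from B3LYP-D3(BJ)/def2-SVP to M06-2X/6-311+G(d,p)//B3LYP-D3(BJ)/def2-SVP the barrier, counted from the separated molecules, rises by 5.2 kcal/mol; both barriers are in electronic energy in the gas phase. In the other, which shares its functional with the one before, from B3LYP-D3(BJ)/def2-SVP to M06-2X/def2-TZVP//B3LYP-D3(BJ)/def2-SVP the barrier, counted from the separated molecules, rises by 6.8 kcal/mol; both barriers are in electronic energy in the gas phase. The remaining single point brings in another functional: from B3LYP-D3(BJ)/def2-SVP to ωB97M-V/def2-TZVP//B3LYP-D3(BJ)/def2-SVP the barrier, counted from the separated molecules, rises by 5.7 kcal/mol; both barriers are in electronic energy in the gas phase.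

As for the barriers themselves, with the saddle point and the minima on both sides kept as optimised at B3LYP-D3(BJ)/def2-SVP, the barrier in electronic energy above the separated molecules in the gas phase comes to 5.0 kcal/mol at B3LYP-D3(BJ)/def2-SVP, 4.3 kcal/mol at B3LYP-D3(BJ)/6-31G(d), 10.2 kcal/mol at M06-2X/6-311+G(d,p), 11.8 kcal/mol at M06-2X/def2-TZVP and 10.7 kcal/mol at ωB97M-V/def2-TZVP.

Now the two ends of the path, the separated molecules on the left and the relaxed product on the right. The geometry's own level has a -57.7 kcal/mol reaction energy in electronic energy between the separate, relaxed molecules of the two sides at B3LYP-D3(BJ)/def2-SVP in the gas phase. The single point that keeps the functional has a -60.0 kcal/mol reaction energy in electronic energy between the separate, relaxed molecules of the two sides at B3LYP-D3(BJ)/6-31G(d)//B3LYP-D3(BJ)/def2-SVP in the gas phase. The pair of single points that share a functional give a -57.1 kcal/mol reaction energy in electronic energy between the separate, relaxed molecules of the two sides at M06-2X/6-311+G(d,p)//B3LYP-D3(BJ)/def2-SVP in the gas phase and a -56.1 kcal/mol reaction energy in electronic energy between the separate, relaxed molecules of the two sides at M06-2X/def2-TZVP//B3LYP-D3(BJ)/def2-SVP in the gas phase. The remaining single point gives a -59.3 kcal/mol reaction energy in electronic energy between the separate, relaxed molecules of the two sides at ωB97M-V/def2-TZVP//B3LYP-D3(BJ)/def2-SVP in the gas phase.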